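In the reactant of `C[N+:1](=[CH2:5])[C-:7](C#N)[C:2](CC#N)=[O:4]>>C[N:1]1[CH2:5][O:4][C:2](CC#N)=[C:7]1C#N`, a methyl group sits on N1, a cyano group on C7 and a cyanomethyl group on C2. As drawn, from left to right, this step is a ring closure of an acyl azomethine ylide to a 4-oxazoline. N1 carries the formal positive charge and is joined by a double bond to the methylene carbon C5 and by a single bond to C7. C7 carries the formal negative charge and is bonded to the carbonyl carbon C2, whose double bond goes to O4. The open chain C5, N1, C7, C2, O4 has the methylene carbon at one end and the carbonyl oxygen at the other. The new bond is C5-O4, which joins these two ends and closes a five-membered ring of N1, C5, O4, C2 and C7. N1-C5 drops to a single bond, and C2-O4 drops to a single bond. C7-C2 rises to a double bond. The product carries no formal charge, and its ring double bond joins C7, with its cyano group, to C2, with its cyanomethyl group. The geometries come from B3LYP-D3(BJ)/def2-SVP; the barriers, electronic energies in the gas phase, count from the reactant at its lowest located minimum. The barrier of this step: 10.9 kcal/mol at B3LYP-D3(BJ)/def2-SVP; 8.6 kcal/mol at ωB97M-V/def2-TZVP; the move, -2.3 kcal/mol. The 55 steps of its class computed alike show -2.0 kcal/mol in the median for that change, eight of ten between -2.6 kcal/mol and -0.7 kcal/mol: this step lies inside that span. The class's median added to the barrier at B3LYP-D3(BJ)/def2-SVP estimates the barrier at ωB97M-V/def2-TZVP for a next step computed alike, 1.3 kcal/mol being the allowance: eight of ten or more of the counted steps lay inside. Left as it stands, this step's 10.9 kcal/mol at B3LYP-D3(BJ)/def2-SVP lies 2.3 kcal/mol from its barrier at ωB97M-V/def2-TZVP; adding the median gives 8.9 kcal/mol and leaves 0.3 kcal/mol: within the allowance. This step belongs to the 55 steps counted.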